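I read the drawing before anything else: `C1CC1[C:8]#[N+:2][O-:4].COC[C:6]#[CH:3]>>COC[c:6]1[c:8](C2CC2)[n:2][o:4][cH:3]1`. A cyclopropyl group sits on C8. C8 is bonded to N2, and N2 to O4. N2 carries the formal plus charge and O4 the formal minus. On the other molecule, C6 bears the methoxymethyl group, and C3 is the end of the triple bond and carries a hydrogen. Two bonds must form, C8-C6 and O4-C3, and they close a five-membered ring of C6, C8, N2, O4 and C3. The step drawn here, read from left to right, is a 1,3-dipolar cycloaddition of a nitrile oxide to an alkyne.

I want a height for this step. What is the barrier, and in which kind of energy? From which zero do I count it? I fix my convention now: barriers are counted from the separated molecules; unless something else is named they are given in electronic energy, in the gas phase, at ωB97M-V/def2-TZVP//B3LYP-D3(BJ)/def2-SVP. I start there and write down a barrier of 13.7 kcal/mol in electronic energy above the separated molecules at ωB97M-V/def2-TZVP//B3LYP-D3(BJ)/def2-SVP in the gas phase. Zero-point energy is the next kind, and it brings a barrier of 14.4 kcal/mol in electronic energy with zero-point energy above the separated molecules at ωB97M-V/def2-TZVP//B3LYP-D3(BJ)/def2-SVP in the gas phase. The enthalpy of activation is the enthalpy difference between the transition state and the starting point at constant pressure. For enthalpy I get a barrier of 14.0 kcal/mol in enthalpy above the separated molecules at ωB97M-V/def2-TZVP//B3LYP-D3(BJ)/def2-SVP in the gas phase. Now free energy: I write a barrier of 26.7 kcal/mol in free energy (harmonic, 1 atm) above the separated molecules at ωB97M-V/def2-TZVP//B3LYP-D3(BJ)/def2-SVP in the gas phase. Next I treat the low modes differently, which brings a barrier of 27.4 kcal/mol in free energy (low modes after Grimme, 1 atm) above the separated molecules at ωB97M-V/def2-TZVP//B3LYP-D3(BJ)/def2-SVP in the gas phase. Then I change the standard state. The harmonic route gives a barrier of 24.8 kcal/mol in free energy (harmonic, 1 M) above the separated molecules at ωB97M-V/def2-TZVP//B3LYP-D3(BJ)/def2-SVP in the gas phase. The route with low modes gives a barrier of 25.5 kcal/mol in free energy (low modes after Grimme, 1 M) above the separated molecules at ωB97M-V/def2-TZVP//B3LYP-D3(BJ)/def2-SVP in the gas phase.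

All of these count from the separated molecules. The two partners can also meet in a complex, the minimum at the reactant end of the path. I move my zero there and read a barrier of 19.2 kcal/mol in electronic energy above the complex of the two partners at ωB97M-V/def2-TZVP//B3LYP-D3(BJ)/def2-SVP in the gas phase. I keep that zero for free energy and note a barrier of 20.2 kcal/mol in free energy (low modes after Grimme, 1 atm) above the complex of the two partners at ωB97M-V/def2-TZVP//B3LYP-D3(BJ)/def2-SVP in the gas phase. How far apart do the two zeros lie? Counted from the complex of the two partners the barrier in electronic energy at B3LYP-D3(BJ)/def2-SVP in the gas phase is 7.2 kcal/mol higher than counted from the separated molecules. The depth of the complex is no sharp number here: in a double-zeta basis close partners borrow each other's basis functions, and that lowers both the complex and the transition state by a few kcal/mol against the separated molecules.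

Where does the step lead? I note a reaction energy in electronic energy between the minima at the two ends of the path at B3LYP-D3(BJ)/def2-SVP in the gas phase that comes to -74.3 kcal/mol. I take a reaction energy in electronic energy between the minima at the two ends of the path at ωB97M-V/def2-TZVP//B3LYP-D3(BJ)/def2-SVP in the gas phase that comes to -78.0 kcal/mol.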